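How high is the barrier of this step, and how far does the number differ from one level of theory to another?

Let us take the structures as drawn, `CN(C)C(=O)[C@@H:1]1[CH:11]=[CH:9][CH2:8][CH:5]=[CH:10]1>>CN(C)C(=O)[c:1]1[cH:11][cH:9][cH:8][cH:5][cH:10]1.[H][H]`, and see what sits on the reacting atoms. C1 carries the dimethylamide group and H1. C8, three ring bonds away from C1 in either direction, carries H8 and one further hydrogen, and no substituent. C11 and C10 are the ring neighbours of C1, while C9 and C5 are the ring neighbours of C8, and all four of these carbons belong to the drawn ring double bonds. Two bonds to hydrogen must break, H1-C1 and C8-H8, and one new bond, H1-H8, forms. The step drawn here, read from left to right, is a loss of dihydrogen from a cyclohexa-1,4-diene to an arene.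

The saddle point and the minima on both sides were optimised at B3LYP-D3(BJ)/def2-SVP. Every other level in this account is a single point on those same geometries. Several questions are open. How high does the barrier stand at the geometry's own level? What does each single point give for this one saddle point? And what energy separates the two sides of the step?

The level is B3LYP-D3(BJ)/def2-SVP in the gas phase and the energies are given in electronic energy, unless something else is named; a barrier is counted from the reactant at its lowest located minimum. Taking the levels one functional after another, and within each one basis set after another, the barrier in electronic energy above the reactant at its lowest located minimum in the gas phase, always with the saddle point and the minima on both sides as optimised at B3LYP-D3(BJ)/def2-SVP, comes to 46.5 kcal/mol at B3LYP-D3(BJ)/def2-SVP, 49.3 kcal/mol at B3LYP-D3(BJ)/6-31G(d), 46.3 kcal/mol at PBE0-D3(BJ)/def2-SVP, 46.1 kcal/mol at PBE0-D3(BJ)/def2-TZVP, 51.8 kcal/mol at ωB97X-D/6-311+G(d,p) and 51.5 kcal/mol at ωB97X-D/def2-TZVP.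

Now the two sides of the step. The geometry's own level gives a reaction energy of -3.7 kcal/mol in electronic energy between the separate, relaxed molecules of the two sides at B3LYP-D3(BJ)/def2-SVP in the gas phase, and the next single point gives a reaction energy of -4.7 kcal/mol in electronic energy between the separate, relaxed molecules of the two sides at B3LYP-D3(BJ)/6-31G(d)//B3LYP-D3(BJ)/def2-SVP in the gas phase. The next pair of levels brings a reaction energy of 0.9 kcal/mol in electronic energy between the separate, relaxed molecules of the two sides at PBE0-D3(BJ)/def2-SVP//B3LYP-D3(BJ)/def2-SVP in the gas phase and a reaction energy of -0.9 kcal/mol in electronic energy between the separate, relaxed molecules of the two sides at PBE0-D3(BJ)/def2-TZVP//B3LYP-D3(BJ)/def2-SVP in the gas phase. The last pair brings a reaction energy of 0.4 kcal/mol in electronic energy between the separate, relaxed molecules of the two sides at ωB97X-D/6-311+G(d,p)//B3LYP-D3(BJ)/def2-SVP in the gas phase and a reaction energy of -0.5 kcal/mol in electronic energy between the separate, relaxed molecules of the two sides at ωB97X-D/def2-TZVP//B3LYP-D3(BJ)/def2-SVP in the gas phase.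

How far, then, does each single point stand from the geometry's own level for the barrier? We keep the same order of levels. To begin with, set against B3LYP-D3(BJ)/def2-SVP, B3LYP-D3(BJ)/6-31G(d)//B3LYP-D3(BJ)/def2-SVP raises the barrier, counted from the reactant at its lowest located minimum, by 2.8 kcal/mol, both in electronic energy in the gas phase. For the next level, set against B3LYP-D3(BJ)/def2-SVP, PBE0-D3(BJ)/def2-SVP//B3LYP-D3(BJ)/def2-SVP moves the barrier, counted from the reactant at its lowest located minimum, by 0.2 kcal/mol, which counts as about the same, both in electronic energy in the gas phase. Its partner with the other basis set comes next: set against B3LYP-D3(BJ)/def2-SVP, PBE0-D3(BJ)/def2-TZVP//B3LYP-D3(BJ)/def2-SVP moves the barrier, counted from the reactant at its lowest located minimum, by 0.4 kcal/mol, which counts as about the same, both in electronic energy in the gas phase. Turning to the last pair, set against B3LYP-D3(BJ)/def2-SVP, ωB97X-D/6-311+G(d,p)//B3LYP-D3(BJ)/def2-SVP raises the barrier, counted from the reactant at its lowest located minimum, by 5.3 kcal/mol, both in electronic energy in the gas phase. Finally, set against B3LYP-D3(BJ)/def2-SVP, ωB97X-D/def2-TZVP//B3LYP-D3(BJ)/def2-SVP raises the barrier, counted from the reactant at its lowest located minimum, by 5.0 kcal/mol, both in electronic energy in the gas phase.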